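The bonds to make and break are read off this reaction: `[CH:5]#[N+:6][CH2-:9].CCS[CH:8]=[CH2:3]>>CCS[C@@H:8]1[CH2:9][N:6]=[CH:5][CH2:3]1`. The step drawn here, read from left to right, is a 1,3-dipolar cycloaddition of a nitrile ylide to an alkene.

Two bonds have to be made, C5-C3 and C9-C8, and C3-C8 drops to a single bond. The ylide `[CH:5]#[N+:6][CH2-:9]` is a chain of three atoms: C5 carries one hydrogen and a triple bond to N6, N6 bears the formal plus charge, and C9 is a methylene end with the formal minus charge. The alkene `[CH2:3]=[CH:8]SCC` is ethyl vinyl sulfide: C3 is its methylene end, and C8 carries one hydrogen and the sulfur with its ethyl group. The product `CCS[C@H:8]1[CH2:3][CH:5]=[N:6][CH2:9]1` is an uncharged five-membered ring of C8, C9, N6, C5 and C3, with a carbon-nitrogen double bond in place of the triple bond and the sulfur on C8, which is drawn as a stereocentre.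

Each barrier stands above the separated molecules; nothing was optimised in a solvent model: the gas-phase geometries are kept, and the energy in such a model is computed on them as they are; the barriers told here are electronic energies, all at B3LYP-D3(BJ)/def2-SVP. For this step a barrier of 3.8 kcal/mol in the gas phase stands beside one of 6.1 kcal/mol in a conductor-like polarizable continuum model of acetonitrile, a shift of +2.3 kcal/mol with the change of medium. Looking at all 166 counted steps of this class, the barrier shifts by a median of +1.8 kcal/mol, in eight of ten steps by +0.8 kcal/mol to +2.7 kcal/mol; this step belongs to those counted and lies within that span. Should a further step of the class come up, the barrier in the conductor-like model of acetonitrile is estimated as the one in the gas phase plus 1.8 kcal/mol, plus or minus 1.0 kcal/mol (so far does the span reach from its median); the margin is on the shift alone, not on how true the continuum model is; the margin of this class is larger than half of its median shift (1.0 kcal/mol against 1.8 kcal/mol): in eight of ten counted steps the barrier shifts the same way, by +0.8 kcal/mol at one end and +2.7 kcal/mol at the other. With this step's own numbers the rule reads 3.8 kcal/mol plus 1.8 kcal/mol, or 5.6 kcal/mol, beside 6.1 kcal/mol computed in the conductor-like model of acetonitrile; the gap, 0.5 kcal/mol, lies inside the margin; the barrier in the gas phase, left as it is, lies 2.3 kcal/mol from the value computed in the conductor-like model of acetonitrile.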